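`C[C:9]#[N+:3][CH2-:4].FC(F)(F)[C:7]1=[CH:1]CCCC1`

Two bonds have to be made, C9-C7 and C4-C1, and the reaction as drawn is `C[C:9]#[N+:3][CH2-:4].FC(F)(F)[C:7]1=[CH:1]CCCC1>>C[C:9]1=[N:3][CH2:4][C@H:1]2CCCC[C@@:7]12C(F)(F)F`. As drawn, from left to right, this step is a 1,3-dipolar cycloaddition of a nitrile ylide to an alkene.

Start with what the drawing gives. The nitrile ylide is a chain of three atoms. C9 carries a methyl group and is triple-bonded to N3, N3 bears the formal positive charge, and C4 is a methylene end with the formal negative charge. The alkene is a cyclohexene with a trifluoromethyl group on C7. C1 is the ring carbon at the other end of the double bond, and it carries one hydrogen.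

The two ends of the chain have to reach across that double bond. C9 goes onto C7, the carbon with the trifluoromethyl group, and C4 goes onto C1. C7-C1 drops to a single bond. The product has a new five-membered ring fused to the old six-membered ring. Walk round the new ring and you pass C9, N3, C4, C1 and C7. In the product C7 has four carbon neighbours, C9 is double-bonded to N3, and C4 is a plain methylene between N3 and C1. Both formal charges are gone from the drawing.

Now to the path. Here energies are given in electronic energy at B3LYP-D3(BJ)/def2-SVP in the gas phase and a barrier is counted from the complex of the two partners, unless something else is named. For reading the two new bonds, charges are IAO charges and bond orders are Wiberg bond orders in the IAO basis.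

Take the atoms C9 and C7, and C4 and C1: the point at 2% of the stretch of the path in which the bonds change has an electronic energy at B3LYP-D3(BJ)/def2-SVP in the gas phase of 5.1 kcal/mol above the complex of the two partners, with 2.71 Å for C9-C7 (bond order 0.05), 2.94 Å for C4-C1 (0.06).

Where does the transition state lie? The transition state is reached at 39% of the stretch of the path in which the bonds change.

How high is that saddle point? The climb comes to a 9.7 kcal/mol barrier above the complex of the two partners, in electronic energy at B3LYP-D3(BJ)/def2-SVP in the gas phase. Beside it stands an 11.3 kcal/mol barrier above the complex of the two partners, in electronic energy at ωB97M-V/def2-TZVP//B3LYP-D3(BJ)/def2-SVP in the gas phase.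

How far have the forming bonds come by then? Early or late is judged here by the bond orders: on average the two forming bonds have come 25% of their way at the transition state (early under 40%, late over 60%), which makes it early; the place on the way, in per cent of the stretch, is a second measure. The path runs in one stage.

Now the same atoms once more, C9 and C7, C4 and C1: the point at 97% of the stretch of the path in which the bonds change has an electronic energy at B3LYP-D3(BJ)/def2-SVP in the gas phase of 42.2 kcal/mol below the complex of the two partners, with 1.76 Å for C9-C7 (bond order 0.86), 1.65 Å for C4-C1 (0.95).

The path goes on beyond the point at 97% of that stretch: the energy there is still 19.8 kcal/mol above the minimum at the product end of the path. The calculation gives a -62.0 kcal/mol reaction energy between the minima at the two ends of the path, in electronic energy at B3LYP-D3(BJ)/def2-SVP in the gas phase. B3LYP-D3(BJ)/def2-SVP puts this step's reaction energy too high: on the same geometries ωB97M-V/def2-TZVP gives -70.3 kcal/mol.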